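`CO[C:3]1=[C:6](C2OCCO2)[CH2:9][S:1](=O)(=O)[CH2:5]1`

A methoxy group on C3, a dioxolane ring on C6 and two oxygen atoms on S1 are the groups at the reacting atoms of `CO[C:3]1=[C:6](C2OCCO2)[CH2:9][S:1](=O)(=O)[CH2:5]1>>CO[C:3]([C:6](C1OCCO1)=[CH2:9])=[CH2:5].O=[S:1]=O`. The step drawn here, read from left to right, is a cheletropic loss of sulfur dioxide from a 3-sulfolene to a diene. The reactant, `CO[C:3]1=[C:6](C2OCCO2)[CH2:9][S:1](=O)(=O)[CH2:5]1`, holds two rings of five members each: the dioxolane and the cyclic sulfone, whose ring contains sulfur, two methylene carbons and the two carbons of a double bond. C3 and C6 carry that ring double bond, and C5 and C9 are the methylene carbons, each bonded to S1. The product side has two molecules: the open-chain diene `[CH2:5]=[C:3](OC)[C:6](=[CH2:9])C1OCCO1` and sulfur dioxide, `O=[S:1]=O`. Two bonds break, C9-S1 and C5-S1, and S1 ends up bonded to oxygen alone. The sulfone ring is then open, and its four carbons form a chain in the order C5, C3, C6, C9. C9-C6 rises to a double bond, and C3-C5 rises to a double bond. C6-C3 drops to a single bond, and it stands between the two new double bonds. Every new double bond joins atoms already bonded in the reactant, and no pair of atoms is newly linked. The geometries, the harmonic frequencies and the energies all come from one level, B3LYP-D3(BJ)/def2-SVP in the gas phase; a reaction energy here is the product side's energy less the reactant side's, taken between the separate, relaxed molecules of the two sides; in this class one molecule becomes two. This step has an electronic reaction energy of 5.6 kcal/mol; with zero-point energy it stands at 2.6 kcal/mol: a correction of -3.0 kcal/mol. The correction is a change in zero-point energy, the energy that every vibration keeps even at absolute zero: two molecules made from one have fewer vibrations together than the one had. Leaving the class aside and counting all 8,144 computed steps in which one molecule becomes two, none larger than 24 non-hydrogen atoms, around a median of -3.8 kcal/mol, four in five of the corrections lie from -5.0 kcal/mol to -2.4 kcal/mol; a step of an unknown class can go by this: take 3.8 kcal/mol off its electronic reaction energy, give or take 1.4 kcal/mol. Narrowed to this class (493 counted steps) the median correction is -3.5 kcal/mol and four in five fall between -3.8 kcal/mol and -3.2 kcal/mol; this step's own correction lies over that range. On a further step of the class the estimate of the reaction energy with zero-point energy is its electronic reaction energy less 3.5 kcal/mol, give or take 0.3 kcal/mol, as far as that range reaches from the median; neither margin says how accurate a reaction energy is at this level: each measures the spread of the correction. For this step the count of molecules alone leads to 1.8 kcal/mol, the calculation to 2.6 kcal/mol: a gap of 0.8 kcal/mol, inside the count's margin of 1.4 kcal/mol. The class's rule, worked likewise: 5.6 kcal/mol less 3.5 kcal/mol gives 2.1 kcal/mol, 0.5 kcal/mol from the computed 2.6 kcal/mol, outside the class's margin of 0.3 kcal/mol; here the class's rule comes nearer. A basis as small as def2-SVP describes oxidised sulfur poorly. On the same geometries the more reliable ωB97M-V/def2-TZVP gives this step an electronic reaction energy of +15.7 kcal/mol.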